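If you swap one group on an alkyne, what else moves along with the barrier?

Start with the trifluoromethyl member, with labels on the reacting atoms: `c1ccc([N-:1][N+:4]#[CH:7])cc1.FC(F)(F)C[C:2]#[CH:3]>>FC(F)(F)C[c:2]1[cH:7][n:4][n:1](-c2ccccc2)[cH:3]1`. On the left you have `[CH:7]#[N+:4][N-:1]c1ccccc1`, a chain of three atoms: C7 carries one hydrogen, N4 carries a positive formal charge, and N1 carries a negative formal charge and a phenyl ring. Beside it stands the alkyne `[CH:3]#[C:2]CC(F)(F)F`, with C3 at its open end and C2 bearing the side chain. Now read across the arrow. What has to happen? Two bonds form, C7-C2 and N1-C3. No atom leaves; everything in the two reactants ends up in the product `FC(F)(F)C[c:2]1[cH:7][n:4][n:1](-c2ccccc2)[cH:3]1`. In that product C7, N4, N1, C3 and C2 make up a five-membered ring. C7-N4 and C2-C3, both triple bonds as drawn on the left, end up as bonds of that ring.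

What differs from member to member? One place only. C2 carries a methylene carbon, and that methylene carbon carries the group that varies. Besides `[CH:3]#[C:2]CC(F)(F)F` you have the alkynes `[CH:3]#[C:2]Cc1ccoc1`, `[CH:3]#[C:2]COC(=O)OC` and `[CH:3]#[C:2]Cc1ncco1`. Notice where the change sits: the methylene carbon stands between the group and C2, and the group holds none of the reacting atoms. All four members use the phenyl-bearing chain of N1, N4 and C7 unchanged.

How would you sort the four as drawn? By the atom on the methylene carbon, for a start. In the trifluoromethyl, 3-furyl and oxazol-2-yl members a carbon of the group is bonded there. In the methoxycarbonyloxy member an oxygen takes that place, and behind it comes a carbonyl carbon bearing a methoxy group. You can also sort by rings. The 3-furyl and oxazol-2-yl groups are both five-membered rings with one ring oxygen. The oxazol-2-yl ring also holds a ring nitrogen and is joined through the carbon between its oxygen and its nitrogen, while the 3-furyl ring is joined through a carbon with no bond to its oxygen. The trifluoromethyl group has no ring at all, only three fluorines on one carbon.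

Three things stay open. How high are the barriers? Does the reaction energy change from member to member? And where do the two new bonds stand at the transition state?

One convention before any energy: what follows is electronic energy at ωB97M-V/def2-TZVP on geometries from B3LYP-D3(BJ)/def2-SVP in the gas phase, with each barrier counted from the separated molecules, wherever nothing else is named. Taking the members in pairs, the barrier in electronic energy above the separated molecules at ωB97M-V/def2-TZVP//B3LYP-D3(BJ)/def2-SVP in the gas phase for the trifluoromethyl member, 8.8 kcal/mol, and that for the 3-furyl member, 8.4 kcal/mol, are about the same. For the other pair, the barrier in electronic energy above the separated molecules at ωB97M-V/def2-TZVP//B3LYP-D3(BJ)/def2-SVP in the gas phase for the methoxycarbonyloxy member, 7.5 kcal/mol, and that for the oxazol-2-yl member, 7.3 kcal/mol, are about the same. Over all four, the calculation finds a range of 1.5 kcal/mol between the lowest and the highest value of the barrier in electronic energy above the separated molecules at ωB97M-V/def2-TZVP//B3LYP-D3(BJ)/def2-SVP in the gas phase in the series.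

Now the reaction energy, one quantity at a time. Go from the two reactants to the ring, and the calculation arrives at a reaction energy of -111.4 kcal/mol in electronic energy between the separate, relaxed molecules of the two sides at ωB97M-V/def2-TZVP//B3LYP-D3(BJ)/def2-SVP in the gas phase for the trifluoromethyl member. Next in line comes a reaction energy of -109.7 kcal/mol in electronic energy between the separate, relaxed molecules of the two sides at ωB97M-V/def2-TZVP//B3LYP-D3(BJ)/def2-SVP in the gas phase for the 3-furyl member. After that you meet a reaction energy of -113.8 kcal/mol in electronic energy between the separate, relaxed molecules of the two sides at ωB97M-V/def2-TZVP//B3LYP-D3(BJ)/def2-SVP in the gas phase for the methoxycarbonyloxy member. The remaining member comes in at a reaction energy of -110.6 kcal/mol in electronic energy between the separate, relaxed molecules of the two sides at ωB97M-V/def2-TZVP//B3LYP-D3(BJ)/def2-SVP in the gas phase for the oxazol-2-yl member. Lay those four values beside the barriers and compare them for yourself.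

Then the geometry of the saddle point. How far apart are the atoms that are about to bond? The optimised structures show lengths of 2.31 Å for C7-C2 and 2.43 Å for N1-C3 at the transition state of the trifluoromethyl member, and alongside them lengths of 2.29 Å for C7-C2 and 2.45 Å for N1-C3 at the transition state of the 3-furyl member. Next to those stand lengths of 2.34 Å for C7-C2 and 2.41 Å for N1-C3 at the transition state of the methoxycarbonyloxy member and lengths of 2.27 Å for C7-C2 and 2.47 Å for N1-C3 at the transition state of the oxazol-2-yl member.

You can put the same question in terms of bonding. By bond order is meant the Wiberg bond order in the IAO basis, at B3LYP-D3(BJ)/def2-SVP. Which of the two new bonds has come further? C7-C2 stands at 18% of its change in bond order at the transition state of the trifluoromethyl member, and N1-C3 stands at 15% of its change in bond order. C7-C2 and N1-C3 are about equally far along at the transition state of the trifluoromethyl member. What about the oxazol-2-yl ring? C7-C2 stands at 19% of its change in bond order at the transition state of the oxazol-2-yl member, and N1-C3 stands at 14% of its change in bond order. At the transition state of the oxazol-2-yl member, C7-C2 and N1-C3 are about equally far along. And the remaining two? At the transition state of the 3-furyl member, C7-C2 and N1-C3 are about equally far along, and at the transition state of the methoxycarbonyloxy member, C7-C2 and N1-C3 are about equally far along.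

One last question for you: where on the path does the saddle point lie, near the reactants or near the product? The transition state is early in all four members.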